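The bonds to be made and broken stand in `CC(C)(C)OC[CH2:9][C:6](=O)[N:7]=[N+:5]=[N-:2]>>CC(C)(C)OC[CH2:9][N:7]=[C:6]=O.[N:5]#[N:2]`: C9-N7 is new on the right, and C9-C6 and N7-N5 are gone. As drawn, from left to right, this step is a Curtius rearrangement. The left side is one molecule, an acyl azide. A tert-butyl group is bonded to an ether oxygen, and that oxygen is joined through one methylene carbon to a second, C9, which is bonded to the carbonyl carbon C6. Besides C9, C6 bears the carbonyl oxygen and N7, the inner nitrogen of the azide group, a chain of three nitrogens in the order N7, N5, N2. N5 carries a formal positive charge and N2 a formal negative charge. The right side is two molecules. One is an isocyanate, in which C9 passes from C6 to N7. C6-N7 rises to a double bond, and C6 now stands between N7 and the oxygen, with a double bond to each. The other molecule is dinitrogen, made up of N5 and N2. N5-N2, drawn double in the azide group, is drawn triple in dinitrogen. Neither molecule on the right has a formal charge.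

The geometries come from B3LYP-D3(BJ)/def2-SVP and stay the same at both levels; all energies are electronic energies in the gas phase; by reaction energy is meant the difference between the separate, relaxed molecules of the two sides. This step's reaction energy reads -45.3 kcal/mol at B3LYP-D3(BJ)/def2-SVP and -53.9 kcal/mol at ωB97M-V/def2-TZVP: a shift of -8.6 kcal/mol. For this class (224 counted steps), the shift has its median at -9.1 kcal/mol; -9.6 kcal/mol to -8.6 kcal/mol holds eight of ten; this step is among those counted and lies at the upper end of that span. For a further step of this class, its reaction energy at B3LYP-D3(BJ)/def2-SVP less 9.1 kcal/mol stands for the one at ωB97M-V/def2-TZVP, with a margin of 0.5 kcal/mol, as far as that span reaches from the median; that margin is on the change of level alone. For this step the rule yields -45.3 kcal/mol less 9.1 kcal/mol, that is -54.4 kcal/mol; the value computed at ωB97M-V/def2-TZVP is -53.9 kcal/mol, 0.5 kcal/mol away, inside the margin.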